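`COC/[C:9](C)=[S+:8]/[O-:6].FC(F)(F)[C:2]#[C:7]C(F)(F)F`

Look at the ring of five atoms in which the bonds change: C9, S8 and O6 from one partner, C2 and C7 from the other, in `COC/[C:9](C)=[S+:8]/[O-:6].FC(F)(F)[C:2]#[C:7]C(F)(F)F>>COC[C@@:9]1(C)[S:8][O:6][C:7](C(F)(F)F)=[C:2]1C(F)(F)F`. The step drawn here, read from left to right, is a 1,3-dipolar cycloaddition of a sulfine (a thiocarbonyl oxide) to an alkyne. On the left, C9 carries a methyl group and a methoxymethyl group and is double-bonded to S8, which bears the formal plus charge; O6, on S8, bears the formal minus. The other partner is a triple bond, C2-C7, with a trifluoromethyl group on each carbon. Reading across the arrow, C9-C2 forms and O6-C7 forms, which closes the ring. C9-S8 drops to a single bond, and C2-C7 ends up as a double bond in the ring.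

Before planning anything, I want to know how high the pass between these two molecules is. From where is that height counted? And how much of the answer depends on the method applied to structures already in hand?

For every figure that comes, the level is ωB97M-V/def2-TZVP//B3LYP-D3(BJ)/def2-SVP in the gas phase and the energies are given in electronic energy, unless something else is named; a barrier is counted from the separated molecules. The calculation finds a barrier of 15.0 kcal/mol in electronic energy above the separated molecules at ωB97M-V/def2-TZVP//B3LYP-D3(BJ)/def2-SVP in the gas phase for this saddle point. The same saddle point also comes with a barrier of 19.2 kcal/mol in electronic energy above the complex of the two partners at ωB97M-V/def2-TZVP//B3LYP-D3(BJ)/def2-SVP in the gas phase. Both numbers describe one saddle point; what moved is the zero. The gap between the two zeros can also be read with the method that made the structures. Counted from the complex of the two partners the barrier in electronic energy at B3LYP-D3(BJ)/def2-SVP in the gas phase is 9.1 kcal/mol higher than counted from the separated molecules. The depth of the complex is no sharp number here: in a double-zeta basis close partners borrow each other's basis functions, and that lowers both the complex and the transition state by a few kcal/mol against the separated molecules.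

Now leave the structures alone and change only the method. Keeping the structures of the saddle point and of the minima on both sides as B3LYP-D3(BJ)/def2-SVP gave them, the barrier in electronic energy above the separated molecules in the gas phase is 4.1 kcal/mol at B3LYP-D3(BJ)/def2-SVP, 8.0 kcal/mol at M06-2X/6-311+G(d,p), 15.8 kcal/mol at M06-2X/def2-TZVP, 4.1 kcal/mol at PBE0-D3(BJ)/def2-SVP and 15.0 kcal/mol at ωB97M-V/def2-TZVP. Take the shifts one at a time, each against the method that made the structures. First, going from B3LYP-D3(BJ)/def2-SVP to PBE0-D3(BJ)/def2-SVP//B3LYP-D3(BJ)/def2-SVP, in electronic energy in the gas phase, moves the barrier, counted from the separated molecules, by 0.0 kcal/mol, which counts as about the same. Second, going from B3LYP-D3(BJ)/def2-SVP to M06-2X/6-311+G(d,p)//B3LYP-D3(BJ)/def2-SVP, in electronic energy in the gas phase, raises the barrier, counted from the separated molecules, by 4.0 kcal/mol. Third, going from B3LYP-D3(BJ)/def2-SVP to M06-2X/def2-TZVP//B3LYP-D3(BJ)/def2-SVP, in electronic energy in the gas phase, raises the barrier, counted from the separated molecules, by 11.8 kcal/mol.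

Where does the step lead? Past the saddle point lies the ring `COC[C@@:9]1(C)[S:8][O:6][C:7](C(F)(F)F)=[C:2]1C(F)(F)F`, with C9 as a ring carbon that keeps its methyl and methoxymethyl groups, and with a trifluoromethyl group still on each of C7 and C2. The step has a reaction energy of -50.8 kcal/mol in electronic energy between the minima at the two ends of the path at ωB97M-V/def2-TZVP//B3LYP-D3(BJ)/def2-SVP in the gas phase. The path also shows a reaction energy of -58.4 kcal/mol in electronic energy between the minima at the two ends of the path at B3LYP-D3(BJ)/def2-SVP in the gas phase.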